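I take the drawn step and read it slowly: `Clc1ccccc1[N:6]=[N+:2]=[N-:8].C=CC(=O)[CH:9]=[CH2:4]>>C=CC(=O)[C@@H:9]1[N:8]=[N:2][N:6](c2ccccc2Cl)[CH2:4]1`. The forecaster reasoned that the carbonyl group on C9 would make the C4-C9 double bond electron poor. The step drawn here, read from left to right, is a 1,3-dipolar cycloaddition of an azide to an alkene. Partner A is `[N-:8]=[N+:2]=[N:6]c1ccccc1Cl`, which bears N2, N6 and N8, and partner B is `C=CC(=O)[CH:9]=[CH2:4]`, which bears C4 and C9.

I read off what must change. Two bonds form, N6-C4 and N8-C9. N2 sits in the middle of the chain of three nitrogens, between N6 and N8. N6 carries the chlorophenyl ring, and N8 is the free end. C4 is the terminal carbon of the reacting alkene, and C9 bears the carbonyl group. The product ring holds five atoms: C9, N8, N2, N6 and C4. C4-C9 drops to a single bond. N6-N2 drops to a single bond. The second vinyl group takes no part.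

Now I follow the forecaster. It reasoned that the filled orbital of partner A would meet the empty orbital of partner B. It reasoned that the filled orbital should be largest at N6. It argued that the empty orbital should be largest at C4, remote from the carbonyl group. The forecaster concluded that N6-C4 should be the shorter of the two forming bonds. It concluded that N8-C9 should be the longer one. It guessed a length for each of them. It also guessed a height for the barrier from related additions of aryl azides to electron-poor alkenes. It pictured a transition state neither very loose nor very tight. It expected that saddle point to sit centrally on the path.

I turn to the calculation. The transition state closes a ring of five atoms. The carbonyl group is s-cis, its oxygen on the same side of its bond to C9 as the double bond C4-C9. The path runs in one stage. The saddle point carries a single imaginary frequency of 389i cm-1. Of the stretching of the two forming bonds in the imaginary mode, N6-C4 makes up 52%.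

I want a yardstick for the new bonds. The finished ring gives N6-C4 measuring 1.47 Å at the product end of the path and N8-C9 measuring 1.49 Å. Back to the saddle point, and to the bond at C4. The optimised structure has N6-C4 measuring 2.02 Å at the transition state. The forecast of 2.15 Å for N6-C4 turned out 0.13 Å too long, which counts as a hit. Then the bond at C9, where the computed structure has N8-C9 measuring 2.23 Å. The forecast of 2.35 Å for N8-C9 turned out 0.12 Å too long, which counts as a hit.

How far have the new bonds come? Lengths give one answer, and bond orders give another. Bond orders are Wiberg bond orders in the IAO basis and charges are IAO charges, at B3LYP-D3(BJ)/def2-SVP. The calculation has a bond order of 0.40 for N6-C4 at the transition state and a bond order of 0.32 for N8-C9. N6-C4 has made 41% of its change in bond order. N8-C9 has made 32% of its change in bond order. The two forming bonds have made 37% of their change in bond order on average. The blind forecast that the transition state would be central does not hold: the saddle point is early.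

What of the bonds already there? The nitrogen chain shows a bond order of 1.36 for N6-N2 at the transition state and a bond order of 2.14 for N8-N2. The carbon pair shows a bond order of 1.47 for C4-C9.

Now the cost. The setting, unless another is named: electronic energy, ωB97M-V/def2-TZVP//B3LYP-D3(BJ)/def2-SVP, the gas phase, with a barrier measured from the separated molecules. What does each partner pay? The electronic distortion energy of partner B at B3LYP-D3(BJ)/def2-SVP in the gas phase, 6.2 kcal/mol, is smaller than that of partner A, 19.5 kcal/mol. The interaction term comes in here. The 19.5 kcal/mol of electronic energy to distort partner A, the 6.2 kcal/mol of electronic energy to distort partner B and the electronic interaction energy of -17.5 kcal/mol between them add up to the barrier of 8.2 kcal/mol in electronic energy above the separated molecules at B3LYP-D3(BJ)/def2-SVP in the gas phase.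

Where does the step end? It closes with a -31.5 kcal/mol reaction energy between the separate, relaxed molecules of the two sides, in electronic energy at ωB97M-V/def2-TZVP//B3LYP-D3(BJ)/def2-SVP in the gas phase.

Does a continuum medium shift the climb? The barrier, counted from the separated molecules, moves by 0.8 kcal/mol on the way from the gas phase into the SMD (solvation model based on density) continuum model of acetonitrile, at B3LYP-D3(BJ)/def2-SVP, in electronic energy: the two values count as about the same.

Last, the height across methods. One set of structures, the saddle point and the minima on both sides as optimised at B3LYP-D3(BJ)/def2-SVP, gives a barrier in electronic energy above the separated molecules in the gas phase of 8.2 kcal/mol at B3LYP-D3(BJ)/def2-SVP, 14.7 kcal/mol at B3LYP/6-31G(d), 11.5 kcal/mol at B3LYP-D3(BJ)/def2-TZVP, 12.3 kcal/mol at M06-2X/6-311+G(d,p) and 12.8 kcal/mol at ωB97M-V/def2-TZVP. The blind forecast of 18.5 kcal/mol for the barrier in electronic energy above the separated molecules at ωB97M-V/def2-TZVP//B3LYP-D3(BJ)/def2-SVP in the gas phase turned out 5.7 kcal/mol too high.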